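Which bonds have to be made and broken in `[CH:8](=[CH2:5])COc1c(ccc(F)[c:9]1)-n1c(N)nc2c1cccc2>>c1(-n2c(N)nc3ccccc32)ccc(F)[c:9]2c1OC[C@@H:8]2[CH2:5]`? C8-C9 forms, and C5-C8 turns into a single bond. No bond is drawn as breaking. What happens here is an attack of an aryl radical on an allyl group that closes a five-membered ring.

What sits on and next to the reacting atoms? C9 is a ring carbon that carries the unpaired electron and bears no hydrogen. One neighbour of C9 carries fluorine, and the other carries the ether oxygen. From that oxygen a methylene group leads to C8, the inner carbon of the alkene, and C5 is its terminal methylene carbon. The next ring carbon beyond the oxygen-bearing one holds a ring nitrogen of the bicyclic group with the amino substituent. In the product, the oxygen stands in a new five-membered ring fused to the fluorinated ring, and the unpaired electron is drawn on C5.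

Drawings give no distances, and two things have to be known about the transition state. How close have C8 and C9 come there? The computed structure shows C8-C9 of length 2.34 Å in the transition structure, and the product has C8-C9 at 1.52 Å at the product end. What about the alkene bond, C5-C8? The computation finds C5-C8 at 1.32 Å at the path's start, C5-C8 measuring 1.34 Å at the saddle and C5-C8 measuring 1.48 Å at the path's product end.

Only now can the cost be asked about: what is the barrier? A convention comes with the answer: the measure is gas-phase free energy (Grimme's treatment of low modes, 1 atm and 298 K), from the path's first minimum. Behind the structures and energies stands the neural network potential OrbMol v2. The reactant faces a 1.7 kcal/mol barrier. The barrier rests on one initial conformer.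

Where does the step finish in energy? The closure has a reaction energy of -35.1 kcal/mol from one end of the path to the other. The potential was built to copy ωB97M-V with def2-TZVPD.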